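Question: for the step `C[C:3]#[C:9]C.CCO[BH:5]OCC>>CCO[B:5](OCC)/[C:3](C)=[CH:9]/C`, which bonds change between the named atoms, and how high is the barrier of the step?

Each reacting carbon of the alkyne `C[C:3]#[C:9]C`, C3 and C9, bears one methyl group, and a triple bond joins the two. The alkyne is symmetric as drawn, with the same group on either end. The borane `CCO[BH:5]OCC` has three atoms on B5: two oxygen atoms, each carrying an ethyl group, and the hydrogen H5. The step drawn here, read from left to right, is a hydroboration of an alkyne by a free monomeric borane, boron and hydrogen adding to one side over four centres.

Two bonds form and one breaks. B5-H5 breaks. C3-B5 forms, joining boron to one alkyne carbon, and C9-H5 forms, placing the hydrogen on the other. C3-C9 is drawn triple in the alkyne and double in the product.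

In the product `C/[CH:9]=[C:3](\C)[B:5](OCC)OCC`, C3 bears B5 and its methyl group, and C9 bears the former H5 and its methyl group. The two methyl groups stand on one side of the C3-C9 double bond, with B5 and H5 on the other. B5 now bears C3 in the place of H5.

Measured from the separated molecules, the two barriers share one level, B3LYP-D3(BJ)/def2-SVP, which also gave geometries and harmonic frequencies; each gas counts as ideal, 1 atm, 298.15 K; in this class two molecules meet at the saddle point. A free energy of activation holds more than the electronic barrier: the changes in zero-point energy and thermal enthalpy, and the entropy change times minus the temperature. In free energy the barrier of this step reads 44.5 kcal/mol, in electronic energy 31.0 kcal/mol: they differ by the correction, +13.5 kcal/mol. By itself the entropy term is +13.9 kcal/mol: two molecules that moved freely are one unit at the saddle point, and that motion is now vibration. 76 steps of the class are counted: their median correction is +13.5 kcal/mol, and four of five run from +10.9 kcal/mol to +14.5 kcal/mol; this step's correction lies inside that range. With 13.5 kcal/mol added, the electronic barrier met the barrier in free energy within 2.6 kcal/mol in at least four of five counted steps; the same serves for a further step of the class. Checked on this step itself: 44.5 kcal/mol from the rule, 44.5 kcal/mol from the calculation, a distance of 0.0 kcal/mol, inside the margin.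

How often such an estimate holds was counted on some computed cases of the class; for further cases it may hold less often.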